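Start with what is drawn and trust nothing else yet. The molecule `C/[N:4]=[N+:7](\C)[N-:8]C(=O)CC#N` holds a chain of three nitrogens: N4 carries a methyl group, the central N7 carries a methyl group and the formal positive charge, and N8 carries the formal negative charge and a cyanoacetyl group. The alkyne `FC(F)(F)[C:5]#[CH:3]` has two different ends: C5 bears the trifluoromethyl group and C3 bears a hydrogen.

What can differ between two such partners? Both ends of the chain must bond to the alkyne, and there are two ways to pair them. On path 2, written `C/[N:4]=[N+:7](\C)[N-:8]C(=O)CC#N.FC(F)(F)[C:5]#[CH:3]>>C[N:4]1[N:7](C)[N:8](C(=O)CC#N)[CH:3]=[C:5]1C(F)(F)F`, N4-C5 forms and N8-C3 forms. On path 1, written `C/[N:4]=[N+:7](\C)[N-:8]C(=O)CC#N.FC(F)(F)[C:5]#[CH:3]>>C[N:4]1[N:7](C)[N:8](C(=O)CC#N)[C:5](C(F)(F)F)=[CH:3]1`, N4-C3 forms and N8-C5 forms. On each path N4-N7 drops to a single bond and C3-C5 drops from a triple to a double bond. On each path the reacting atoms form a ring of five atoms at the transition state. The products differ in one placement: the carbon with the trifluoromethyl group ends up bonded to N4 on path 2 and to N8 on path 1.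

What could anyone say from the structures alone? The forecaster reasoned that N8 would be the nucleophilic end of the chain. It reasoned that the trifluoromethyl group would polarize the triple bond and leave C3 as the site a nucleophile prefers. That match would put N8 on C3 and N4 on C5. The forecaster argued that path 1 would also push the cyanoacetyl group and the trifluoromethyl group toward each other in the forming ring. It thought that path 2 would keep the trifluoromethyl group beside the methylated N4 and would let the acyl group face only a hydrogen. The forecaster expected that path 2 would have the lower barrier and also guessed the size of the gap.

The level is ωB97M-V/def2-TZVP//B3LYP-D3(BJ)/def2-SVP in the gas phase and the energies are given in electronic energy, unless something else is named; a barrier is counted from the separated molecules. On the order of the two barriers, the blind forecast that path 2 would have the lower barrier holds: the barrier in electronic energy above the separated molecules at ωB97M-V/def2-TZVP//B3LYP-D3(BJ)/def2-SVP in the gas phase on path 1, 10.4 kcal/mol, is higher than that on path 2, 6.7 kcal/mol. The blind forecast of 3.0 kcal/mol for the gap by which path 2 would lie below the other, both barriers taken in electronic energy above the separated molecules at ωB97M-V/def2-TZVP//B3LYP-D3(BJ)/def2-SVP in the gas phase, came out 0.7 kcal/mol too small, which counts as a hit.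

Barrier heights alone leave the transition states unseen. What has to be known now is how far each new bond has come. The charges are IAO charges and the bond orders are of Wiberg's kind, in the IAO basis, at B3LYP-D3(BJ)/def2-SVP. Take path 2. N4-C5 has made 29% of its change in bond order at the transition state of path 2, and N8-C3 has made 32% of its change in bond order. Is one of the two bonds running ahead of its partner? At the transition state of path 2, N8-C3 and N4-C5 are about equally far along. Path 1 gets the same two questions. N4-C3 has made 29% of its change in bond order at the transition state of path 1, and N8-C5 has made 26% of its change in bond order. N4-C3 and N8-C5 are about equally far along at the transition state of path 1. And where do these structures stand on the way from the separated molecules to the ring? The transition state is early in both paths.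

Now the direct comparison of the two barriers, stated for its own sake. The barrier in electronic energy above the separated molecules at ωB97M-V/def2-TZVP//B3LYP-D3(BJ)/def2-SVP in the gas phase of path 1 lies 3.7 kcal/mol above that of path 2. Only the two pairings set out above enter this comparison. Path 2 is favoured over path 1, of the paths computed.

What do the charges show at the two transition states? The two paths are about the same in the charge on N4 and the charge on N8, all at the transition state. The alkyne carbons still have to be read. Path 2 has C5 with a charge of -0.12 e at the transition state of path 2 and C3 with a charge of -0.12 e. Path 1 has C3 with a charge of -0.16 e at the transition state of path 1 and C5 with a charge of -0.09 e.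

What about the far end of the reaction, the two finished rings? The reaction energy in electronic energy between the separate, relaxed molecules of the two sides at ωB97M-V/def2-TZVP//B3LYP-D3(BJ)/def2-SVP in the gas phase on path 1, -62.8 kcal/mol, is higher than that on path 2, -65.6 kcal/mol. One check on the method remains: what do the barriers look like at the level of the geometries themselves? The barrier in electronic energy above the separated molecules at B3LYP-D3(BJ)/def2-SVP in the gas phase on path 1, 5.1 kcal/mol, is higher than that on path 2, 1.0 kcal/mol.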